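In `CC(=O)c1ccc(/[CH:5]=[CH:6]/[CH2:4][N:8]=[N+:1]=[N-:2])cc1>>CC(=O)c1ccc([C@H:5]([CH:6]=[CH2:4])[N:2]=[N+:1]=[N-:8])cc1`, the azide group is attached through N8 to the methylene carbon C4, which stands next to the alkene carbon C6, and the other alkene carbon, C5, carries a phenyl ring with an acetyl group para to it. The step drawn here, read from left to right, is a [3,3]-sigmatropic shift of an allylic azide (Winstein rearrangement). The reactant is a trans alkene with its azide on a primary allylic carbon and its double bond attached directly to the ring. The product, an isomer of the reactant, is a terminal alkene whose double bond is separated from the ring by C5, and its azide stands on that secondary carbon. On the product side one bond is new: N2-C5 forms, between the terminal nitrogen of the reactant's azide and the ring-bearing alkene carbon. One bond is gone: N8-C4 breaks, which detaches the azide from the methylene carbon. Between the carbon atoms, C6-C5 drops to a single bond and C4-C6 rises to a double bond, and C4 becomes the terminal methylene of a vinyl group. C5 changes from a trigonal alkene carbon to a tetrahedral stereocentre, and the product is drawn as a single enantiomer. The azide is attached through its opposite end on the product side: N8, the attached nitrogen of the reactant, is terminal in the product. The negative formal charge is drawn on N2 in the reactant and on N8 in the product. The class is one in which one molecule becomes another; the geometries, the harmonic frequencies and the energies all come from one level, B3LYP-D3(BJ)/def2-SVP in the gas phase; both reaction energies are differences between the reactant and the product, each at its lowest located minimum, product side less reactant side. This step's reaction energy is 4.4 kcal/mol in electronic energy and 3.9 kcal/mol with zero-point energy: a correction of -0.5 kcal/mol. The correction is a change in zero-point energy, the energy that every vibration keeps even at absolute zero: as many molecules leave as entered, and what changes is how stiff the vibrations are. Over all 14,077 computed steps in which one molecule becomes another, whatever their class, none larger than 26 non-hydrogen atoms, the median of the corrections is 0.0 kcal/mol and four in five fall between -0.9 kcal/mol and +1.8 kcal/mol; for any such step of a class not counted here the electronic reaction energy stands as the estimate; margin 1.8 kcal/mol. For the 108 steps counted in this class alone the correction has a median of -0.5 kcal/mol and spans -0.9 kcal/mol to -0.3 kcal/mol in four cases of five; this step's own correction lies inside that range. For a further step of the class: take 0.5 kcal/mol off its electronic reaction energy to obtain the one with zero-point energy; margin 0.4 kcal/mol (how far that range reaches from its median); what the margin covers is the correction's spread, not the error of a reaction energy. Worked on this step, the rule by the count of molecules keeps 4.4 kcal/mol; computed: 3.9 kcal/mol; 0.5 kcal/mol apart, inside the count's margin of 1.8 kcal/mol. The class's rule on this step: 4.4 kcal/mol less 0.5 kcal/mol gives 3.9 kcal/mol, which is the computed value to the tenth; on this step the class's rule is the closer of the two.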